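`CC(=O)[CH:4]=[N+:9]=[N-:2].C[C:7](C1CC1)=[CH2:5]`

Five atoms make up the ring in which the bonds change: C4, N9, N2, C7 and C5. Three of them belong to diazoacetone, `CC(=O)[CH:4]=[N+:9]=[N-:2]`, and two to the alkene `C[C:7](C1CC1)=[CH2:5]`. In diazoacetone these three atoms form a chain. C4 carries one hydrogen and an acetyl group and is double-bonded to N9; N9 bears the formal positive charge and is double-bonded to the terminal nitrogen N2, which bears the formal negative charge. The acetyl group is attached to C4 through its carbonyl carbon, so its carbon-oxygen double bond stands next to a reacting atom. In the alkene, C5 is a methylene end with two hydrogens. C7, at the other end of the double bond, bears a methyl group and a cyclopropyl group. At one end of the chain the new bond C4-C5 forms, and at the other the new bond N2-C7 forms, in the same step. C4-N9 drops to a single bond, and C5-C7 drops to a single bond. The product is `CC(=O)[C@H:4]1[N:9]=[N:2][C@:7](C)(C2CC2)[CH2:5]1`, a neutral five-membered ring that contains a nitrogen-nitrogen double bond. Around this ring the atoms run C4, N9, N2, C7, C5, with N9 and N2 joined by the double bond. C4 keeps its hydrogen and its acetyl group, which is now a substituent on the ring. C7 keeps its methyl and cyclopropyl groups and has no hydrogen; it is bonded to N2 and C5. The three-membered ring of the cyclopropyl group stays intact as drawn. C5 keeps its two hydrogens and stands between C4 and C7. As drawn, C4 and C7 are both stereocentres. A card of this reaction's class is counted over 55 reactions that we have computed ourselves, each with a path that joins its two ends; each is, as drawn, a 1,3-dipolar cycloaddition of a diazo compound to an alkene; all of them are computed here along the path that bonds the substituted carbon of the alkene to the nitrogen end of the dipole, pair a diazo compound with a 1,1-disubstituted alkene, and vary in the group on the diazo carbon and in the second group on the carbon that bears a methyl group. A barrier counts from the separated molecules; all energies are electronic, at ωB97M-V/def2-TZVP//B3LYP-D3(BJ)/def2-SVP in the gas phase. From 11.4 kcal/mol to 22.4 kcal/mol run the middle eight tenths of the card's barriers; the median of all is 16.9 kcal/mol. With each member left out in turn, the median of the others misses its barrier by 3.8 kcal/mol on the mean and comes within two kcal/mol for 31% of them. Left out in its turn, this reaction is given 16.7 kcal/mol. Computed for this reaction itself, the barrier is 19.4 kcal/mol. That lies inside the span of the card's middle eight tenths. At 2.7 kcal/mol too low, the estimate's miss is smaller than the card's mean error of 3.8 kcal/mol. At the saddle point, for C4-C5 the card's middle eight tenths run from 2.11 Å to 2.24 Å, the card's estimate is 2.19 Å, the calculated length 2.21 Å; for N2-C7 the card's middle eight tenths run from 2.21 Å to 2.47 Å, the card's estimate is 2.33 Å, the calculated length 2.22 Å. Judged by how far the bond changes have come, the transition state is early.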